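I start from the drawing: `CCOc1cc[n:5]cc1.C[C:2]1(C(F)(F)F)[O:7][O:3]1>>CCOc1cc[n+:5]([O-:7])cc1.C[C:2](C(F)(F)F)=[O:3]`. On first sight of these structures the forecaster pictured the lone pair on N5 attacking the electrophilic oxygen O7. The step drawn here, read from left to right, is an oxidation of a pyridine at nitrogen to its N-oxide by a dioxirane. Partner A is `CCOc1cc[n:5]cc1`, which bears N5, and partner B is `C[C:2]1(C(F)(F)F)[O:7][O:3]1`, which bears C2, O3 and O7.

I read the drawing next, piece by piece. Partner A is a six-membered ring with an ethoxy group on the carbon opposite the nitrogen. Partner B is a three-membered ring, and its carbon carries a methyl group and a trifluoromethyl group. N5-O7 forms. O7-O3 breaks. O7-C2 breaks. O3-C2 rises to a double bond. That is my inventory, and I commit to it.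

Now I go back to the forecaster's line of thought. The forecaster reasoned that the ethoxy group para to N5 would make the nitrogen lone pair more available. It reasoned that the trifluoromethyl group on C2 would make O7 a better electrophile. The forecaster argued that losing the ring and gaining a carbon-oxygen double bond would make the step strongly exothermic. It concluded that the transition state would be early. The forecaster pictured N5 still fairly far from O7 and O7-O3 stretched a short way past its normal length. It expected a low free energy barrier from the preformed complex.

Now I turn to the calculation, and I take one question at a time. I need a convention for the energies: unless something else is named, an energy here is a free energy (low modes after Grimme, 1 atm) at ωB97M-V/def2-TZVP on geometries from B3LYP-D3(BJ)/def2-SVP in the gas phase and a barrier is counted from the complex of the two partners. I begin with the two ends of the path, and the step carries a reaction energy of -30.8 kcal/mol at ωB97M-V/def2-TZVP//B3LYP-D3(BJ)/def2-SVP in the gas phase, in free energy (low modes after Grimme, 1 atm), between the minima at the two ends of the path.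

How high is the climb? With the saddle point and the minima on both sides kept as optimised at B3LYP-D3(BJ)/def2-SVP, the barrier in free energy (low modes after Grimme, 1 atm) above the complex of the two partners in the gas phase comes to 8.6 kcal/mol at B3LYP-D3(BJ)/def2-SVP, 10.1 kcal/mol at B3LYP/6-31G(d), 7.4 kcal/mol at B3LYP-D3(BJ)/def2-TZVP, 12.9 kcal/mol at ωB97X-D/6-311+G(d,p) and 18.0 kcal/mol at ωB97M-V/def2-TZVP. The blind forecast of 11.0 kcal/mol for the barrier in free energy (low modes after Grimme, 1 atm) above the complex of the two partners at ωB97M-V/def2-TZVP//B3LYP-D3(BJ)/def2-SVP in the gas phase lies 7.0 kcal/mol under the calculated value.

I move to the geometry, beginning with the new bond. The optimised saddle point has N5-O7 measuring 1.84 Å at the transition state, and the path ends with N5-O7 measuring 1.29 Å at the product end of the path. The blind forecast of 2.05 Å for N5-O7 at the transition state is 0.21 Å longer than the calculated value.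

Then the peroxide bond. It goes from O7-O3 measuring 1.50 Å at the reactant end of the path to O7-O3 measuring 1.90 Å at the transition state. The forecast of 1.82 Å for O7-O3 is 0.08 Å shorter than the calculated value and counts as a hit.

One more ring bond remains. The two points give O7-C2 measuring 1.37 Å at the reactant end of the path and O7-C2 measuring 1.42 Å at the transition state.

Next I pull the two partners apart at the saddle point and price each one. The electronic distortion energy of partner B at B3LYP-D3(BJ)/def2-SVP in the gas phase, 27.4 kcal/mol, is larger than that of partner A, 2.5 kcal/mol. Against that stands an electronic interaction energy of -29.6 kcal/mol between the two distorted partners at the transition state at B3LYP-D3(BJ)/def2-SVP in the gas phase.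

Before I go on to electrons, I fix my terms: the charges are IAO charges and the bond orders are of Wiberg's kind, in the IAO basis, at B3LYP-D3(BJ)/def2-SVP. The frontier orbitals are my next stop. The gap from the HOMO of partner B to the LUMO of partner A at B3LYP-D3(BJ)/def2-SVP, 7.7 eV, is larger than the gap from the HOMO of partner A to the LUMO of partner B at B3LYP-D3(BJ)/def2-SVP, 5.4 eV. Charge comes next. Partner A has given up 0.47 e of charge at the transition state, and partner B has taken up 0.47 e of charge at the transition state.

I now want the bonds in the language of order. The saddle point carries an N5-O7 bond order of 0.46 at the transition state, an O7-O3 bond order of 0.48 and an O7-C2 bond order of 0.87. Beside them I set an O3-C2 bond order of 1.12.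

How far has each bond come? N5-O7 has covered 38% of the way to its product bond order. For the peroxide bond, O7-O3 has covered 52% of the way to its product bond order. For the remaining ring bond, O7-C2 has covered 9% of the way to its product bond order. I take the mean of the three as well: on average the three forming and breaking bonds stand at 33% of their change in bond order.

One question is left, the place of the saddle point on the path. The blind forecast that the transition state would be early holds: the saddle point is early.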